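Here is the step on the board, colleagues, and we take it slowly: `C[C:2]([N+](=O)[O-])=[CH2:3].FC(F)(F)[C:10](=[O:4])[O:7][OH:8]>>C[C@:2]1([N+](=O)[O-])[CH2:3][O:8]1.FC(F)(F)[C:10]([OH:4])=[O:7]`. The forecaster thought that O8 would pass to C2 and C3 at once, in one single step. As drawn, from left to right, this step is an epoxidation of an alkene by a peracid (the Prilezhaev reaction). Partner A is `[CH2:3]=[C:2](C)[N+](=O)[O-]`, which bears C2 and C3, and partner B is `[O:4]=[C:10]([O:7][OH:8])C(F)(F)F`, which bears O4, H8, O7, O8 and C10.

Let us read the drawing with care. C2 carries the nitro group and a methyl group, and C3 is the methylene end of the double bond. C10 carries the trifluoromethyl group, the carbonyl oxygen O4 and the peroxide chain O7-O8, with H8 at its end. C3-O8, C2-O8 and H8-O4 form, while O8-O7 and O8-H8 break. C3-C2 drops to a single bond, O7-C10 rises to a double bond, and C10-O4 drops to a single bond.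

The forecaster reasoned that the substituents would pull in opposite directions. It thought the trifluoromethyl group would make the peracid a strong oxygen-transfer agent. It reasoned that the nitro group would drain electron density from the double bond, and that this effect would be the stronger one. The methyl group on C2 should compensate only in part. The forecaster concluded that the barrier would stand above that for a simple alkene and would still be accessible.

For the transition state, the forecaster expected both forming carbon-oxygen bonds to be long. It reasoned that O8 would sit slightly closer to C3 than to C2. The forecaster pictured H8 in transit and still mostly bound to O8, with O4 waiting at some distance. The oxygen-oxygen bond should be appreciably stretched. The forecaster argued that the nitro group would shift the saddle point later, and that the carbon-oxygen bonds would still be far from formed. It concluded that the transition state would be central.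

Now we turn to the calculation, and we begin with the height of the climb. Barriers are counted from the separated molecules; unless something else is named they are given in electronic energy, in the gas phase, at PBE0-D3(BJ)/def2-TZVP//B3LYP-D3(BJ)/def2-SVP. Two figures deserve a place on the board. The first is a barrier of 12.6 kcal/mol in electronic energy above the separated molecules at B3LYP-D3(BJ)/def2-SVP in the gas phase. The second is a barrier of 17.5 kcal/mol in electronic energy above the separated molecules at PBE0-D3(BJ)/def2-TZVP//B3LYP-D3(BJ)/def2-SVP in the gas phase. The blind forecast of 22.0 kcal/mol for the barrier in electronic energy above the separated molecules at PBE0-D3(BJ)/def2-TZVP//B3LYP-D3(BJ)/def2-SVP in the gas phase was 4.5 kcal/mol too high. For the whole step, the balance comes to a reaction energy of -53.2 kcal/mol in electronic energy between the separate, relaxed molecules of the two sides at PBE0-D3(BJ)/def2-TZVP//B3LYP-D3(BJ)/def2-SVP in the gas phase.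

What does each molecule pay on the way up? The electronic distortion energy of partner B at B3LYP-D3(BJ)/def2-SVP in the gas phase, 25.9 kcal/mol, is larger than that of partner A, 2.5 kcal/mol. Between the two stands an electronic interaction energy of -15.9 kcal/mol between the two distorted partners at the transition state at B3LYP-D3(BJ)/def2-SVP in the gas phase.

Let us look at the saddle point itself, which carries a single imaginary frequency of 459i cm-1. By bond order is meant the Wiberg bond order in the IAO basis, by charge the IAO charge, at B3LYP-D3(BJ)/def2-SVP. At the oxygen being delivered, the optimised structure has a C3-O8 distance of 1.90 Å at the transition state and a C2-O8 distance of 2.18 Å. The forecast of 2.15 Å for C2-O8 was 0.03 Å too short, which counts as a hit. Around the hydrogen, we write down an O8-H8 distance of 1.01 Å and an H8-O4 distance of 1.69 Å. The forecast of 1.45 Å for H8-O4 was 0.24 Å too short. The peroxide link goes from an O8-O7 distance of 1.43 Å at the reactant end of the path to an O8-O7 distance of 1.84 Å at the transition state. Across the two molecules, partner A has given up 0.29 e of charge at the transition state.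

How far has each bond come by this point? C3-O8 has covered 45% of the way to its product bond order at the transition state, and C2-O8 has covered 26% of the way to its product bond order. On the peroxide side, O8-O7 has covered 48% of the way to its product bond order. For the hydrogen, H8-O4 has covered 17% of the way to its product bond order, and O8-H8 has covered 4% of the way to its product bond order. The several forming and breaking bonds have made 28% of their change in bond order on average. The blind forecast that the transition state would be central does not hold: the saddle point is early.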